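What do the drawn structures say about `C[N:5]([CH:1]=[O:3])[C:9](=O)[CH2:4]C`? N5 carries three groups: a methyl group, the formyl carbon C1 and the acyl carbon C9. C1 bears the hydrogen H1 and is doubly bonded to O3. C9 bears its own carbonyl oxygen and the methylene carbon C4, which ends in a methyl group. The products are `[C-:1]#[O+:3]`, `C[CH3:4]` and `C[N:5]=[C:9]=O`. To get there, C1-H1 breaks, C4-C9 breaks, N5-C1 breaks, and C4-H1 forms. H1 has to travel from the formyl carbon to the methylene carbon. Five of the six named atoms form a ring at the transition state.

What would one expect from the structures alone? The forecaster reasoned that C4 would accept the hydrogen poorly unless its link to C9 were stretched. It expected the hydrogen transfer and that cleavage to come ahead of the scission at N5, so that C4-H1 would change before N5-C1. The forecaster pictured the loss of carbon monoxide as a second stage behind the saddle point, so the path should run in two stages. The forecaster argued that the bonds lost would be paid back by a single new bond to hydrogen, and it expected the barrier to be very high for that reason. The transition state should sit midway, with the hydrogen partly transferred.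

A sceptic needs conventions before any number. On the energies: unless something else is named, an energy here is an electronic energy at B3LYP-D3(BJ)/def2-SVP in the gas phase, and a barrier is counted from the minimum at the reactant end of the path. On the bonds: the bond orders are of Wiberg's kind, in the IAO basis and the charges are IAO charges.

Where on the path does the saddle point stand? In the calculation, the transition state lies at 41% of the stretch of the path in which the bonds change. Concerning its character, the blind forecast that the transition state would be central holds: judged by how far the bond changes have come, the transition state is central.

How do the four bonds stand just beyond the saddle point? The thing to look at is where H1 sits between C1 and C4, and what remains between C4 and C9: 49% into the stretch of the path in which the bonds change, the electronic energy at B3LYP-D3(BJ)/def2-SVP in the gas phase stands at 87.2 kcal/mol above the minimum at the reactant end of the path; C4-H1 is 1.15 Å long (bond order 0.71), C1-H1 is 1.64 Å long (0.19), C4-C9 is 2.28 Å long (0.17), N5-C1 is 1.75 Å long (0.53).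

Does the calculation give a sequence? For the new bond to hydrogen, C4-H1 is half changed at 40% of the stretch of the path in which the bonds change. For the bond from nitrogen to the formyl carbon, N5-C1 is half changed at 46% of that stretch. The blind forecast that C4-H1 would change before N5-C1 along the path has the numbers leaning in its favour: they put C4-H1 ahead, though not by enough on every measure for a firm call.

What is left to do near the product end? The distance to watch is the one between N5 and the departing carbon monoxide: 97% into the stretch of the path in which the bonds change, the electronic energy at B3LYP-D3(BJ)/def2-SVP in the gas phase stands at 48.9 kcal/mol above the minimum at the reactant end of the path; C4-H1 is 1.08 Å long (bond order 0.92), C1-H1 is 2.06 Å long (0.03), C4-C9 is 2.74 Å long (0.01), N5-C1 is 2.20 Å long (0.15).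

Is there a pause on the way? As to the form of the path, the blind forecast that the path would run in two stages does not hold: the path has a single stage.

How high is the climb? The path's own top corresponds to a 90.9 kcal/mol barrier in electronic energy above the minimum at the reactant end of the path at B3LYP-D3(BJ)/def2-SVP in the gas phase. A single-point energy on the same geometries yields a 94.9 kcal/mol barrier in electronic energy above the minimum at the reactant end of the path at ωB97M-V/def2-TZVP//B3LYP-D3(BJ)/def2-SVP in the gas phase. Regarding the height, the blind forecast of 68.0 kcal/mol for the barrier in electronic energy above the minimum at the reactant end of the path at B3LYP-D3(BJ)/def2-SVP in the gas phase lies 22.9 kcal/mol under the calculated value.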